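Reactant end of the path, every bond still as drawn in the two separate molecules: `C[CH:8]=[N+:2]=[N-:7].CCOC(=O)[CH:1]=[C:3](C)C>>CCOC(=O)[C@@H:1]1[C@H:8](C)[N:2]=[N:7][C:3]1(C)C`. As drawn, from left to right, this step is a 1,3-dipolar cycloaddition of a diazo compound to an alkene.

Left side, atom by atom. In the diazo compound, C8 carries a methyl group and one hydrogen and is double-bonded to N2. N2 holds the formal plus charge and is double-bonded to N7, the terminal nitrogen, which holds the formal minus charge. In the alkene, C1 carries the ester group and one hydrogen, C3 carries two methyl groups, and the two carbons are joined by a double bond.

Right side now. C8 is joined to C1 and N7 is joined to C3, so a ring closes through C1, C8, N2, N7 and C3. The drawn ring has five members. Two bonds form: C8-C1 and N7-C3. C8-N2 drops to a single bond. C1-C3 drops to a single bond. N2 and N7 sit in the ring, joined by a double bond as drawn, and the formal charges are gone from both. C1 keeps the ester group, C8 keeps its methyl group, C3 keeps both of its methyl groups, and C1 and C8 are drawn as stereocentres.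

Housekeeping for the numbers. Here the level is B3LYP-D3(BJ)/def2-SVP in the gas phase, energies are told in electronic energy and a barrier is measured from the complex of the two partners, save where something else is named. Also, by bond order is meant the Wiberg bond order in the IAO basis, by charge the IAO charge.

In the calculation, the atoms to look at are C8 with C1 and N7 with C3. 24% of the way along the stretch of the path in which the bonds change, the electronic energy at B3LYP-D3(BJ)/def2-SVP in the gas phase lies 13.2 kcal/mol above the complex of the two partners; C8-C1 measures 2.52 Å (bond order 0.13), N7-C3 measures 2.33 Å (0.16).

Where does the transition state lie? The transition state is reached at 42% of the stretch of the path in which the bonds change. Is it early or late by the bond orders? Early or late is judged here by the bond orders: on average the two forming bonds have come 34% of their way at the transition state (early under 40%, late over 60%), which makes it early; the place on the way, in per cent of the stretch, is a second measure. How high is that saddle point? The calculation gives a 16.5 kcal/mol barrier at B3LYP-D3(BJ)/def2-SVP in the gas phase, in electronic energy, above the complex of the two partners. Right beside it stands a 17.7 kcal/mol barrier at ωB97M-V/def2-TZVP//B3LYP-D3(BJ)/def2-SVP in the gas phase, in electronic energy, above the complex of the two partners.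

The path runs in one stage. Back to the same two pairs, C8 with C1 and N7 with C3. 49% of the way along the stretch of the path in which the bonds change, the electronic energy at B3LYP-D3(BJ)/def2-SVP in the gas phase lies 16.0 kcal/mol above the complex of the two partners; C8-C1 measures 2.23 Å (bond order 0.40), N7-C3 measures 2.07 Å (0.43). The path goes on beyond the point at 49% of that stretch: the energy there is still 39.4 kcal/mol above the minimum at the product end of the path. For the whole step the calculation has a reaction energy of -23.4 kcal/mol at B3LYP-D3(BJ)/def2-SVP in the gas phase, in electronic energy, between the minima at the two ends of the path. This step's reaction energy is better taken from ωB97M-V/def2-TZVP, which on the same geometries gives -33.2 kcal/mol.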